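Bonds to make and break, read off `CO[C:3]1=[CH:5][C:4](=O)[C@@H:8]1Cl>>CO/[C:3]([CH:5]=[C:4]=O)=[CH:8]/Cl`: C4-C8 breaks, and no bond forms between atoms that are unbonded in the reactant. The step drawn here, read from left to right, is an electrocyclic ring opening of a cyclobutenone to a vinylketene. Now the atoms, for when I come back to this. The reactant has a four-membered ring of carbon atoms, running C3, C5, C4, C8 and back to C3. C3 carries the methoxy group through its oxygen and is double-bonded to C5, which bears one hydrogen. C4 is the ring's carbonyl carbon and stands between C5 and C8. C8 is the saturated ring carbon: it bears one hydrogen and the chlorine, and it is the one stereocentre drawn. So the methoxy group and the chlorine sit on neighbouring ring atoms, and the bond that breaks joins the carbonyl carbon to the chlorine-bearing carbon. Three more changes run along the remaining carbon chain, and none of them is a bond lost outright. C4-C5 rises to a double bond. C3-C8 rises to a double bond. C5-C3 drops to a single bond. The methoxy group, the chlorine, the hydrogens and the oxygen on C4 are on the same atoms on both sides of the arrow. The product is an open chain with the ring gone. C4 now bears two double bonds, one to C5 and one to its oxygen. The new double bond at C8 replaces the stereocentre, and it is drawn with the methoxy group on C3 and the chlorine on C8 trans to each other. Counted from the reactant at its lowest located minimum: electronic energies, gas phase, geometries from B3LYP-D3(BJ)/def2-SVP throughout. -1.4 kcal/mol: by so much this step's barrier moves from B3LYP-D3(BJ)/def2-SVP, 29.8 kcal/mol, to B3LYP-D3(BJ)/def2-TZVP, 28.4 kcal/mol. That move has a median of -1.3 kcal/mol in its class (578 steps computed alike) and runs from -2.1 kcal/mol to -0.7 kcal/mol in eight of ten: this step lies inside that span. A next step of this class computed alike: its barrier at B3LYP-D3(BJ)/def2-SVP plus the class's median, give or take 0.8 kcal/mol, is what to expect at B3LYP-D3(BJ)/def2-TZVP: it held in eight of ten or more of these steps. This step's own sum, 28.5 kcal/mol, misses its barrier at B3LYP-D3(BJ)/def2-TZVP by 0.1 kcal/mol: within the allowance.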